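Let us start with what stands on the board. The first molecule, `C=[NH:5]`, is a methylene group doubly bonded to N5, and N5 carries H5. The second, `[H]/[N:3]=[N:9]\O`, has N3 doubly bonded to N9; N3 bears a hydrogen and N9 bears the hydroxyl group. In the product `C=[N:5][NH:3][NH:9]O` the atoms N5, N3 and N9 stand in a chain, with the methylene group still doubly bonded to N5 and the hydroxyl group still on N9.

We read the changes off the drawings. N5-N3 forms, H5-N9 forms, and N5-H5 breaks. N9-N3 drops to a single bond. At the saddle point the reacting atoms H5, N5, N3 and N9 form a ring of four atoms.

Now we need energies, and we fix our convention: the level is B3LYP-D3(BJ)/def2-SVP in the gas phase and the energies are given in electronic energy, unless something else is named; a barrier is counted from the separated molecules. The saddle point and the minima on both sides were optimised at that level, and every other level is a single point on those structures.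

How high is the barrier at the geometry's own level? For this step we have a barrier in electronic energy above the separated molecules at B3LYP-D3(BJ)/def2-SVP in the gas phase that comes to 62.7 kcal/mol. What does the next level give for the same saddle point? There we find a barrier in electronic energy above the separated molecules at B3LYP/def2-SVP//B3LYP-D3(BJ)/def2-SVP in the gas phase that comes to 65.9 kcal/mol. And the last level of our set? The single points yield a barrier in electronic energy above the separated molecules at ωB97M-V/def2-TZVP//B3LYP-D3(BJ)/def2-SVP in the gas phase that comes to 69.9 kcal/mol.

Which way, and by how much, does each of the other two levels differ from the geometry's own? We take them in the same order. Set against B3LYP-D3(BJ)/def2-SVP, B3LYP/def2-SVP//B3LYP-D3(BJ)/def2-SVP raises the barrier, counted from the separated molecules, by 3.3 kcal/mol, both in electronic energy in the gas phase. Set against B3LYP-D3(BJ)/def2-SVP, ωB97M-V/def2-TZVP//B3LYP-D3(BJ)/def2-SVP raises the barrier, counted from the separated molecules, by 7.2 kcal/mol, both in electronic energy in the gas phase.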